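On the reactant side two molecules are drawn: a chain of a terminal amino group, a nitrogen, a protonated nitrogen with a formal positive charge and a methylene carbon with a formal negative charge, and beside it methanol. The whole change is `N/[N:2]=[NH+:3]\[CH2-:8].O[CH3:1]>>N[NH:2][NH:3][CH2:8][CH2:1]O`. C1-C8 forms, N2-H1 forms and C1-H1 breaks, giving one open chain that ends in the hydroxyl group.

For the nitrogen chain and methanol, at the reactant end of the path the two partners lie side by side in one complex.

Atom by atom, the IAO charge, at B3LYP-D3(BJ)/def2-SVP, in e at the reactant end of the path, then at the transition state, then at the product end: C8 -0.38, -0.24, -0.17; C1 -0.16, -0.21, -0.04; H1 0.10, 0.17, 0.23; N2 -0.26, -0.24, -0.23; N3 0.01, -0.13, -0.32.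

N3 is the nitrogen drawn with the formal positive charge, bonded to one hydrogen and standing between N2 and the methylene carbon. In the calculation, the largest shift toward negative charge among the named atoms on the way to the transition state is N3's: 0.14 e.

C8 is the methylene carbon at the chain's end, drawn with the formal negative charge and bonded to N3 alone among the heavy atoms. The computed charges show that among the named atoms C8 has become more positive by 0.14 e on the way to the transition state, more than any other.

Bond by bond, the Wiberg order (IAO basis, at B3LYP-D3(BJ)/def2-SVP) at the reactant end of the path, the transition state, the product end: C1-C8 0.00, 0.35, 1.00; N2-H1 0.00, 0.51, 0.89; C1-H1 0.95, 0.43, 0.00; C8-N3 1.42, 1.34, 1.00; N2-N3 1.35, 1.09, 1.03.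

H1 is a hydrogen of the methyl group of methanol, and N2 is the nitrogen that carries the amino group. According to the bond orders, at the transition state N2-H1, which forms, has gone through 57% of its change in bond order, the most among the bonds that form or break, and C1-C8, which forms, through 35%, the least.

Over the bonds that form or break (C1-C8, N2-H1 and C1-H1), and not over those that only change their order, the synchronicity at the transition state comes to 0.86; at 1 all of them would have gone through the same share of their change in bond order.

The Wiberg orders of an atom's own changing bonds, summed at the reactant end of the path, then at the transition state, then at the product end: N3 (C8-N3 and N2-N3): 2.77, 2.43, 2.03, with a value at the transition state that is neither its lowest nor its highest by as much as 0.10; C8 (C1-C8 and C8-N3): 1.42, 1.69, 2.00, with a value at the transition state that is neither its lowest nor its highest by as much as 0.10.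

With the reacting atoms C1, H1, N2, N3 and C8 in a ring of five at the transition state, the calculation finds a 46.7 kcal/mol barrier in electronic energy above the separated molecules at ωB97M-V/def2-TZVP//B3LYP-D3(BJ)/def2-SVP in the gas phase.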